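Read the two partners in `COC(=O)C[N+:7](=[CH2:5])[O-:4].CC[C:8](C)=[CH2:9]>>CC[C@:8]1(C)[CH2:5][N:7](CC(=O)OC)[O:4][CH2:9]1` group by group. N7 bears the positive charge, a methylene carrying the ester group, and O4 with the negative charge. C5, on the other side of N7, is a bare methylene end. On the alkene, C9 is also a bare methylene end, and C8 carries a methyl and an ethyl group. Two bonds form, C5-C8 and O4-C9. C5-N7 drops to a single bond and C8-C9 drops to a single bond. The product has a five-membered ring holding C5, N7, O4, C9 and C8, and C8 ends up as a quaternary carbon.

As drawn, from left to right, this step is a 1,3-dipolar cycloaddition of a nitrone to an alkene.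

The forecaster reasoned that a nitrone with a bare carbon end should be reactive. It thought the ester one carbon away from N7 would do little to the dipole. The forecaster judged the alkene to be unactivated. It expected the two groups on C8 to raise the climb somewhat. The forecaster reasoned that two sigma bonds in place of two pi bonds should release energy. It thought the weak nitrogen-oxygen single bond would temper that gain, and that the new quaternary centre would temper it further. The forecaster expected a clearly exothermic step.

Here the level is ωB97M-V/def2-TZVP//B3LYP-D3(BJ)/def2-SVP in the gas phase, energies are told in electronic energy and a barrier is measured from the separated molecules, save where something else is named. The calculation gives a barrier that comes to 16.3 kcal/mol in electronic energy above the separated molecules at ωB97M-V/def2-TZVP//B3LYP-D3(BJ)/def2-SVP in the gas phase. The blind forecast of 16.0 kcal/mol for the barrier in electronic energy above the separated molecules at ωB97M-V/def2-TZVP//B3LYP-D3(BJ)/def2-SVP in the gas phase lies 0.3 kcal/mol under the calculated value and counts as a hit.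

That is one number for one saddle point, and a working chemist meets several others. With zero-point energy included, the step shows a barrier that comes to 17.6 kcal/mol in electronic energy with zero-point energy above the separated molecules at ωB97M-V/def2-TZVP//B3LYP-D3(BJ)/def2-SVP in the gas phase. Enthalpy brings a barrier that comes to 17.0 kcal/mol in enthalpy above the separated molecules at ωB97M-V/def2-TZVP//B3LYP-D3(BJ)/def2-SVP in the gas phase. Free energy is the next kind, and here we have a barrier that comes to 30.3 kcal/mol in free energy (harmonic, 1 atm) above the separated molecules at ωB97M-V/def2-TZVP//B3LYP-D3(BJ)/def2-SVP in the gas phase.

The treatment of low modes after Grimme places the entropy of each vibration between that of a harmonic oscillator and that of a free rotor, closer to the rotor the softer the vibration, while zero-point energy and enthalpy stay harmonic. That treatment yields a barrier that comes to 31.2 kcal/mol in free energy (low modes after Grimme, 1 atm) above the separated molecules at ωB97M-V/def2-TZVP//B3LYP-D3(BJ)/def2-SVP in the gas phase. Changing the standard state gives a barrier that comes to 29.4 kcal/mol in free energy (low modes after Grimme, 1 M) above the separated molecules at ωB97M-V/def2-TZVP//B3LYP-D3(BJ)/def2-SVP in the gas phase.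

Now keep the geometries and swap the method. Level after level on the same structures (the saddle point and the minima on both sides, from B3LYP-D3(BJ)/def2-SVP), the barrier in electronic energy above the separated molecules in the gas phase reads 10.5 kcal/mol at B3LYP-D3(BJ)/def2-SVP, 9.7 kcal/mol at B3LYP-D3(BJ)/6-31G(d), 17.4 kcal/mol at M06-2X/def2-TZVP, 13.8 kcal/mol at PBE0-D3(BJ)/def2-TZVP and 16.3 kcal/mol at ωB97M-V/def2-TZVP.

Two solvents come last. For the first, the barrier, counted from the separated molecules, rises by 2.0 kcal/mol on the way from the gas phase into a conductor-like polarizable continuum model of toluene, at B3LYP-D3(BJ)/def2-SVP, in electronic energy. For the second, the barrier, counted from the separated molecules, rises by 3.9 kcal/mol on the way from the gas phase into a conductor-like polarizable continuum model of acetonitrile, at B3LYP-D3(BJ)/def2-SVP, in electronic energy.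

The path ends with a reaction energy that comes to -27.4 kcal/mol in electronic energy between the minima at the two ends of the path at ωB97M-V/def2-TZVP//B3LYP-D3(BJ)/def2-SVP in the gas phase. The calculation also has a reaction energy that comes to -35.5 kcal/mol in electronic energy between the separate, relaxed molecules of the two sides at ωB97M-V/def2-TZVP//B3LYP-D3(BJ)/def2-SVP in the gas phase. The blind forecast of -23.0 kcal/mol for the reaction energy in electronic energy between the separate, relaxed molecules of the two sides at ωB97M-V/def2-TZVP//B3LYP-D3(BJ)/def2-SVP in the gas phase lies 12.5 kcal/mol over the calculated value.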